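`[H]/[N:4]=[C:1](\C)[CH:11](C)[NH:3][CH3:9]`

Put your finger on C11-N3 in the molecule we begin with, `[H]/[N:4]=[C:1](\[CH3:2])[CH:11](C)[NH:3][CH3:9]`; without labels it is `[H]/N=C(\C)C(C)NC`. What hangs on that bond? On one side sits C11, a carbon that bears a methyl group and is bonded to C1. On the other side sits N3, an amine nitrogen that bears the methyl carbon C9, and H9 is one of the hydrogens on C9. C1 is the imine carbon: it is double-bonded to N4 and carries the methyl carbon C2. Now count round from N4: C1, C11, N3, C9, H9. That makes six atoms. N4 and H9, which are not bonded in this drawing, are the two that close the circle.

What does the first step do with this circle? In step 1 N4-H9 forms and H9-C9 and C11-N3 break. At the saddle point the reacting atoms form a ring of six atoms, the very ones you have just counted. How long are the three changing bonds in that picture? The optimised saddle point has N4-H9 at 1.12 Å and H9-C9 at 1.70 Å and C11-N3 at 1.74 Å at the saddle point of step 1. Lengths are one measure; bond orders are a second one, and you need to know what kind they are: bond orders are Wiberg bond orders in the IAO basis and charges are IAO charges, at B3LYP-D3(BJ)/def2-SVP on the data set's geometries. By that measure the ring shows N4-H9 with a bond order of 0.69 at the saddle point of step 1, H9-C9 with a bond order of 0.23 and C11-N3 with a bond order of 0.66. And the three remaining bonds of the ring? There you find C9-N3 with a bond order of 1.37, C1-C11 with a bond order of 1.22 and C1-N4 with a bond order of 1.31.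

Now draw the product side. C11-N3 breaks, and that leaves two molecules. One is `C=N`, with labels `[NH:3]=[CH2:9]`; the second is `C/C=C(/C)N`, with labels `C/[CH:11]=[C:1](\[NH2:4])[CH3:2]`. Read them against the reactant. C9-N3 rises to a double bond, and what you have is a methylene group on an imine nitrogen. C1-N4 drops to a single bond, and N4, now bearing the former H9, is an amino group. C1-C11 rises to a double bond. C2, with H2 among its hydrogens, is a methyl group on that double bond.

Before we bring the two molecules together, a word on bookkeeping. Labels run through the whole chain; which of several like atoms carries a label into the next step is our convention and no finding.

Set the two molecules side by side and make a circle of C9, N3, C11, C1, C2 and H2. Six atoms here too. Which contacts of that circle are missing in the drawings? C11 and N3 are not bonded, and H2 and C9 are not bonded. What does the second step do? In step 2 H2-C9 and C11-N3 form and C2-H2 breaks. At this saddle point too the reacting atoms form a ring of six atoms. Its changing bonds come out as H2-C9 at 1.44 Å and C11-N3 at 1.93 Å and C2-H2 at 1.35 Å at the saddle point of step 2. How do the bond orders stand? The ring has H2-C9 with a bond order of 0.43, C11-N3 with a bond order of 0.53 and C2-H2 with a bond order of 0.51. Round the rest of the ring the calculation finds C2-C1 with a bond order of 1.30, C1-C11 with a bond order of 1.31 and C9-N3 with a bond order of 1.39.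

The product side is one molecule, `C=C(N)C(C)NC`, with labels `C[CH:11]([C:1]([NH2:4])=[CH2:2])[NH:3][CH3:9]`. Read it off. C11-N3 forms, and C11 bears the amine nitrogen. C9-N3 drops to a single bond, and C9, which has taken up H2, is a methyl group on N3. C2-C1 rises to a double bond, and C2 is a methylene end. C1-C11 drops to a single bond. N4 is an amino group on C1.

What has changed between the two ends of the chain? From the first structure to the last, by the labels: N4-H9 and H2-C9 are there at the end and were not at the start; H9-C9 and C2-H2 were there at the start and are not at the end; C11-N3 breaks and forms again on the way.

Which of the two saddle points stands higher, and what does it cost to reach each? For that you need energies.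

All energies here are electronic energies, without zero-point or thermal corrections, at B3LYP-D3/TZVP in the gas phase; a barrier counts from the side before its step, each molecule optimised on its own. The energies are the RGD1 data set's own, at B3LYP-D3/TZVP; the set tied each saddle point to its reaction by a trained classifier and reports no path followed from any of them at a DFT level; bond orders and charges are ours, at B3LYP-D3(BJ)/def2-SVP on its geometries. We have joined these steps, which the data set holds as separate entries: one entry's product side is the next entry's reactant side, and its energies in the two entries agree within 0.05 kcal/mol. The numbers do not say that a molecule would take this road. Step by step, in kcal/mol from the starting molecule, a minus sign for below: barrier 48.2, saddle point 48.2, products 17.3; barrier 35.4, saddle point 52.7, product 3.2.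

How is a height in that line made up? Take the second saddle point: the products of step 1 lie 17.3 kcal/mol above the starting molecule; step 2's barrier is 35.4 kcal/mol; so its saddle point lies 52.7 kcal/mol above the starting molecule. Where is the top of the chain? In the calculation the highest point of this chain is the saddle point of step 2, 52.7 kcal/mol above the starting molecule. Counted as a rise, the largest rise from a point of this chain to a later saddle point is 52.7 kcal/mol, from the starting molecule to the saddle point of step 2. Where do you stand when both steps are done? On that: this chain ends 3.2 kcal/mol above the starting molecule. Now place yourself at the two molecules in the middle and look both ways: from the products of step 1 the way back is lower than the way on: 30.9 kcal/mol back over step 1's saddle point, 35.4 kcal/mol on over step 2's. Which step, then, deserves a special name? On that question, the largest barrier is step 1's, 48.2 kcal/mol; the largest rise, 52.7 kcal/mol, runs from the starting molecule to step 2's saddle point: judged by electronic energy, no step of this chain is called the slowest.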